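In `COc1ccc([C:9](=[O:8])[CH:3]=[C:7]=[O:10])cc1.CO[C:1]#[CH:4]>>COc1ccc(-[c:9]2[o:8][c:1](OC)[cH:4][c:7](=[O:10])[cH:3]2)cc1`, the ketone carbon C9 bears the oxygen O8 and an aryl ring with a para methoxy group. C3 links C9 to the ketene carbon C7, which carries the oxygen O10. In the alkyne, C1 bears a methoxy group and C4 bears a hydrogen. As drawn, from left to right, this step is a [4+2] cycloaddition of an alpha-oxoketene with an alkyne to a 4H-pyran-4-one. Two bonds form, O8-C1 and C7-C4. C9-C3 gains double-bond character, C3-C7 and C9-O8 drop to single bonds, and C1-C4 drops from a triple to a double bond. The product carries a six-membered ring that holds one oxygen atom.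

The forecaster thought the alpha-oxoketene highly reactive and the methoxy-bearing alkyne a matched partner, so it expected the climb to the saddle point to be easy. It reasoned that exchanging a cumulene and an alkyne for two new bonds and a stabilised ring should release a great deal of energy.

What follows is electronic energy at ωB97M-V/def2-TZVP on geometries from B3LYP-D3(BJ)/def2-SVP in the gas phase wherever nothing else is named, with each barrier counted from the separated molecules. The calculation finds a barrier in electronic energy above the separated molecules at ωB97M-V/def2-TZVP//B3LYP-D3(BJ)/def2-SVP in the gas phase that comes to 10.3 kcal/mol. The blind forecast of 12.0 kcal/mol for the barrier in electronic energy above the separated molecules at ωB97M-V/def2-TZVP//B3LYP-D3(BJ)/def2-SVP in the gas phase lies 1.7 kcal/mol over the calculated value and counts as a hit.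

Zero-point energy is the vibrational energy that a molecule keeps even at absolute zero. Counting it yields a barrier in electronic energy with zero-point energy above the separated molecules at ωB97M-V/def2-TZVP//B3LYP-D3(BJ)/def2-SVP in the gas phase that comes to 11.2 kcal/mol. Going from electronic energy to electronic energy with zero-point energy at B3LYP-D3(BJ)/def2-SVP in the gas phase moves the barrier, counted from the separated molecules, by 0.9 kcal/mol, which counts as about the same. The next kind of energy brings a barrier in enthalpy above the separated molecules at ωB97M-V/def2-TZVP//B3LYP-D3(BJ)/def2-SVP in the gas phase that comes to 10.8 kcal/mol. Going from electronic energy to enthalpy at B3LYP-D3(BJ)/def2-SVP in the gas phase moves the barrier, counted from the separated molecules, by 0.5 kcal/mol, which counts as about the same. Free energy then gives a barrier in free energy (harmonic, 1 atm) above the separated molecules at ωB97M-V/def2-TZVP//B3LYP-D3(BJ)/def2-SVP in the gas phase that comes to 23.5 kcal/mol. Going from electronic energy to free energy (harmonic, 1 atm) at B3LYP-D3(BJ)/def2-SVP in the gas phase raises the barrier, counted from the separated molecules, by 13.2 kcal/mol. A separate treatment of the low modes gives a barrier in free energy (low modes after Grimme, 1 atm) above the separated molecules at ωB97M-V/def2-TZVP//B3LYP-D3(BJ)/def2-SVP in the gas phase that comes to 24.2 kcal/mol. Going from electronic energy to free energy (low modes after Grimme, 1 atm) at B3LYP-D3(BJ)/def2-SVP in the gas phase raises the barrier, counted from the separated molecules, by 13.9 kcal/mol. The other standard state brings a barrier in free energy (harmonic, 1 M) above the separated molecules at ωB97M-V/def2-TZVP//B3LYP-D3(BJ)/def2-SVP in the gas phase that comes to 21.6 kcal/mol. Going from electronic energy to free energy (harmonic, 1 M) at B3LYP-D3(BJ)/def2-SVP in the gas phase raises the barrier, counted from the separated molecules, by 11.3 kcal/mol. With both changes in place, the saddle point stands at a barrier in free energy (low modes after Grimme, 1 M) above the separated molecules at ωB97M-V/def2-TZVP//B3LYP-D3(BJ)/def2-SVP in the gas phase that comes to 22.4 kcal/mol. Going from electronic energy to free energy (low modes after Grimme, 1 M) at B3LYP-D3(BJ)/def2-SVP in the gas phase raises the barrier, counted from the separated molecules, by 12.1 kcal/mol.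

The structures now stay fixed while the method varies: on the geometries optimised at B3LYP-D3(BJ)/def2-SVP, the saddle point's and those of the minima on both sides, the barrier in electronic energy above the separated molecules in the gas phase comes to 3.4 kcal/mol at B3LYP-D3(BJ)/def2-SVP, 6.8 kcal/mol at M06-2X/6-31G(d), 10.9 kcal/mol at ωB97X-D/def2-TZVP and 10.3 kcal/mol at ωB97M-V/def2-TZVP. Two shifts belong here. Set against B3LYP-D3(BJ)/def2-SVP, M06-2X/6-31G(d)//B3LYP-D3(BJ)/def2-SVP raises the barrier, counted from the separated molecules, by 3.4 kcal/mol, both in electronic energy in the gas phase. Likewise, set against B3LYP-D3(BJ)/def2-SVP, ωB97X-D/def2-TZVP//B3LYP-D3(BJ)/def2-SVP raises the barrier, counted from the separated molecules, by 7.5 kcal/mol, both in electronic energy in the gas phase.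

The path ends with a -63.7 kcal/mol reaction energy in electronic energy between the minima at the two ends of the path at ωB97M-V/def2-TZVP//B3LYP-D3(BJ)/def2-SVP in the gas phase. The geometry's own method has a -67.3 kcal/mol reaction energy in electronic energy between the minima at the two ends of the path at B3LYP-D3(BJ)/def2-SVP in the gas phase. The two sides also show a -68.3 kcal/mol reaction energy in electronic energy between the separate, relaxed molecules of the two sides at ωB97M-V/def2-TZVP//B3LYP-D3(BJ)/def2-SVP in the gas phase. The blind forecast of -63.0 kcal/mol for the reaction energy in electronic energy between the separate, relaxed molecules of the two sides at ωB97M-V/def2-TZVP//B3LYP-D3(BJ)/def2-SVP in the gas phase lies 5.3 kcal/mol over the calculated value.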